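`CN1[CH2:8][C:4](C(C)(C)C)=[C:5](C)[CH2:9]1`

What does exchanging the tert-butyl group on C4 for an isopropyl group do to the barrier of this loss of dihydrogen from a ring?

As drawn, the tert-butyl member is `CN1[CH2:8][C:4](C(C)(C)C)=[C:5](C)[CH2:9]1` and the isopropyl member is `CC(C)[C:4]1=[C:5](C)[CH2:9]N(C)[CH2:8]1`. The five-membered ring carries a methyl group on nitrogen, a methyl group on C5 and the varied alkyl group on C4. The reaction of the tert-butyl member is `CN1[CH2:8][C:4](C(C)(C)C)=[C:5](C)[CH2:9]1>>Cn1[cH:8][c:4](C(C)(C)C)[c:5](C)[cH:9]1.[H][H]`, and the isopropyl member reacts in the same way. H8-C8 breaks, C9-H9 breaks and H8-H9 forms. C4-C5 drops to a single bond, while C8-C4 and C5-C9 each rise to a double bond. The varied group stands on none of the atoms of the three bonds that form or break. It sits next to C8, a reacting carbon, and C9 has no bond to C4.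

The forecaster reasoned that both alkyl groups would donate to a very similar degree toward the forming ring. It thought that the tert-butyl group would press on the two hydrogens of C8 in the reactant. The forecaster argued that the flattening of C8 would ease this and trim the barrier a little. It expected only weak hindrance to the motion of H8 toward H9. The forecaster concluded that these small effects would partly cancel. It expected the two barriers to be about the same, with the tert-butyl member marginally lower.

Energies are given in electronic energy at ωB97M-V/def2-TZVP//B3LYP-D3(BJ)/def2-SVP in the gas phase, unless something else is named, and a barrier is counted from the reactant at its lowest located minimum. On the ordering: the blind forecast that the two barriers would come out about the same does not hold: the barrier in electronic energy above the reactant at its lowest located minimum at ωB97M-V/def2-TZVP//B3LYP-D3(BJ)/def2-SVP in the gas phase for the isopropyl member, 48.9 kcal/mol, is higher than that for the tert-butyl member, 47.1 kcal/mol. The blind forecast of 0.4 kcal/mol for the gap between the two barriers in electronic energy above the reactant at its lowest located minimum at ωB97M-V/def2-TZVP//B3LYP-D3(BJ)/def2-SVP in the gas phase came out 1.4 kcal/mol too small. Going from one member to the other, the barrier in electronic energy above the reactant at its lowest located minimum at ωB97M-V/def2-TZVP//B3LYP-D3(BJ)/def2-SVP in the gas phase of the tert-butyl member lies 1.8 kcal/mol below that of the isopropyl member.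

Now the transition states. Charges are IAO charges and bond orders are Wiberg bond orders in the IAO basis, at B3LYP-D3(BJ)/def2-SVP. The group stands next to C8, and the bond to ask about is H8-C8, then its counterpart C9-H9. H8-C8 and C9-H9 are about equally far along at the transition state of the tert-butyl member, and at the transition state of the isopropyl member, H8-C8 and C9-H9 are about equally far along. The transition state is central in both members. Side by side, the two members are about the same in the mean share of their change in bond order that the three forming and breaking bonds have made, the charge on H8, the charge on C8, the charge on C9, the charge on H9 and the synchronicity, all at the transition state.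

The step ends at `Cc1cn(C)cc1C(C)(C)C` and at `Cc1cn(C)cc1C(C)C`, each with dihydrogen. The reaction energy in electronic energy between the separate, relaxed molecules of the two sides at ωB97M-V/def2-TZVP//B3LYP-D3(BJ)/def2-SVP in the gas phase for the tert-butyl member, 6.5 kcal/mol, is lower than that for the isopropyl member, 8.7 kcal/mol. Finally, the barrier in electronic energy above the reactant at its lowest located minimum at B3LYP-D3(BJ)/def2-SVP in the gas phase for the isopropyl member, 46.3 kcal/mol, is higher than that for the tert-butyl member, 44.9 kcal/mol.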